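The case under discussion is drawn as `C[C@:8](CS(=O)(=O)c1ccc(F)cc1)([C:3](=[O:1])[NH:5][c:2]1cc(C(F)(F)F)c(C#N)c[cH:7]1)[NH2:4]`. Begin at the far end, at the fluorophenyl ring, whose fluorine lies opposite the sulfur of a sulfonyl group. A methylene carbon leads from that sulfur to C8, a fully substituted stereocentre that also carries a methyl group, the amino nitrogen N4 and the carbonyl carbon C3. C3 bears O1 and is bonded to N5, and N5 bears H5 and the aromatic carbon C2. That second ring carries a cyano group opposite C2 and a trifluoromethyl group beside the cyano group, while C7, a ring carbon bearing hydrogen, lies next to C2. No bond forms or breaks: this is a rotation about the carbon-nitrogen bond in an N-aryl amide. Around C3-N5, O1 and C8 flank the carbon end, H5 and C2 flank the nitrogen end, and N4 hangs from C8. The origin of both geometries and energies is OrbMol v2, a neural network potential. The drawing leaves several matters open. Which neighbour of N5 lies on the side of O1 at each end of the turn? Does N5 keep its neighbours in one plane at the top? What becomes of the contact between H5 and N4? Does the aromatic ring stay put on its own bond? And how much energy does the turn cost? The side of O1 is held by C2 at the outset and by H5 at the finish. The torsion angle O1-C3-N5-H5 moves from about 175° through 102° at the top to about 5°. At the top C2 and H5 straddle the carbonyl plane and lean away from O1. At the top the angle sum at N5 comes to about 345°; it is 359° at the outset and 357° at the finish. Only one of the two paths over the top was calculated. C3-N5 runs from 1.36 Å at the outset to 1.43 Å at the top and to 1.36 Å at the finish, and C3-O1 is 1.22 Å at the outset, 1.20 Å at the top and 1.22 Å at the finish. OrbMol v2 was built to copy ωB97M-V with def2-TZVPD. At the top C3-C8 stands at 1.55 Å; it is 1.54 Å at the outset and 1.54 Å at the finish. At the top H5···N4 measures 2.9 Å; it is 2.1 Å at the outset and 3.9 Å at the finish. N5-C2 turns as well on the way: the twist about N5-C2 (zero when flat) is about 15° at the outset, about 40° at the top and about 70° at the finish. Energies are gas-phase electronic energy, counted from the starting form. The turn costs a 19.2 kcal/mol barrier. The path was traced from a single starting conformer. The second minimum sits 10.6 kcal/mol above the first, leaving a barrier of 8.6 kcal/mol for the way back.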